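Let us put the step on the board and look at it for a while: `n1c(oc(n1)C[N:7](CCC[CH2:1][Br:5])[C@@H]1CCN(C1)Cc1ccccc1)-c1ccc(cc1)C(F)(F)F>>C1N(CC[C@H]1[N+:7]1(Cc2nnc(-c3ccc(cc3)C(F)(F)F)o2)CCC[CH2:1]1)Cc1ccccc1.[Br-:5]`. Looking at these structures, the forecaster thought that a neutral molecule would give an ammonium cation and a bromide anion. As drawn, the step is a displacement of bromide by an amine of the same chain, which closes a ring.

We can read the essentials off the drawing. In the reactant N7 carries three carbon groups: the methylene on the oxadiazole ring, a carbon of the pyrrolidine ring that bears the benzyl group, and a chain of four carbons that runs out to C1, which bears Br5. N7-C1 forms and C1-Br5 breaks. The product has a formal positive charge on N7, with bromide as the anion beside it. Its new ring is five-membered.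

What would someone with only this drawing make of the energy? The forecaster reasoned that in the gas phase nothing would stabilise this separation of charge. It argued that much of the charge should develop on the departing bromine before the energy would turn over. The forecaster expected C1-Br5 to be strongly stretched at the transition state, and it expected N7-C1 to be fairly advanced. The forecaster thought the nearby bromide should limit the cost through its attraction to the developing ammonium centre. It reasoned that the tether should keep nitrogen, carbon and bromine a little short of a straight line. The forecaster judged that the electron-poor oxadiazole ring should weaken N7 as a nucleophile and raise the barrier slightly. It concluded that bromide should be a good leaving group. From these thoughts the forecaster guessed one barrier and one distance for each of the two bonds.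

Now we turn to the calculation. Both geometries and energies rest on OrbMol v2, which is a neural network potential. Gas-phase electronic energy is meant, measured from the starting minimum.

For the step as a whole we note a reaction energy that comes to 8.7 kcal/mol from one end of the path to the other, where the products stay together as an ion pair. How high is the saddle point? The board now carries a barrier that comes to 26.4 kcal/mol. The blind guess of 26.0 kcal/mol for the barrier ended up 0.4 kcal/mol too low. The path was traced from a single initial conformer.

Let us look at the two bonds themselves. The Wiberg bond orders are those of GFN2-xTB. On the board we set N7-C1 with a bond order of 0.35 in the transition structure beside C1-Br5 with a bond order of 0.52.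

Next come the distances, and we take the bond that is lost. We write down a C1-Br5 distance of 1.96 Å at the start of the path and beside it a C1-Br5 distance of 2.55 Å at the transition state. The forecast of 2.58 Å for C1-Br5 proved 0.03 Å too long.

That leaves the new bond. We set an N7-C1 distance of 1.53 Å at the end of the path next to an N7-C1 distance of 2.01 Å in the transition structure. The forecast of 2.03 Å for N7-C1 came out 0.02 Å too long. The potential approximates ωB97M-V in def2-TZVPD. The uphill reaction energy belongs to the gas phase. A polar solvent stabilises the ammonium and bromide ions, and there such a ring closure runs downhill.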